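Which bonds have to be made, and which broken, in `CC(=O)/[CH:6]=[N+:8](/C)[O-:9].CO/[CH:5]=[CH:4]/C#N>>CO[C@H:5]1[O:9][N:8](C)[C@H:6](C(C)=O)[C@@H:4]1C#N`? Two new bonds form, C6-C4 and O9-C5. C6-N8 drops to a single bond, and C4-C5 drops to a single bond. Now read the groups off the drawing: C6 carries the carbonyl group, C5 the methoxy group, C4 the cyano group, and N8 its methyl group. On the left, N8 has a formal plus charge and O9 a formal minus charge; on the right, both are neutral. In the product, C5, O9, N8, C6 and C4 make a ring of five atoms.

The step drawn here, read from left to right, is a 1,3-dipolar cycloaddition of a nitrone to an alkene.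

Where does the geometry of the saddle point come from? The saddle point and the minima on both sides were optimised at B3LYP-D3(BJ)/def2-SVP. The saddle point is exo, with the carbonyl group on C6 s-trans to the reacting C6-N8 double bond, and its reacting atoms form a ring of five atoms. Every other level you meet today is a single point on those structures. What, then, is open? How high is the barrier, what is the reaction energy, and how far do these numbers differ from level to level?

Start from the home ground. The setting, unless another is named: electronic energy, B3LYP-D3(BJ)/def2-SVP, the gas phase, with a barrier measured from the separated molecules. For the climb to the saddle point, the calculation finds a 9.5 kcal/mol barrier in electronic energy above the separated molecules at B3LYP-D3(BJ)/def2-SVP in the gas phase. Across the whole step you have a reaction energy of -22.2 kcal/mol in electronic energy between the separate, relaxed molecules of the two sides at B3LYP-D3(BJ)/def2-SVP in the gas phase.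

Now keep the functional and the basis set, and leave out the dispersion term. What do you get? The barrier is a 19.3 kcal/mol barrier in electronic energy above the separated molecules at B3LYP/def2-SVP//B3LYP-D3(BJ)/def2-SVP in the gas phase. For the whole step there is a reaction energy of -13.6 kcal/mol in electronic energy between the separate, relaxed molecules of the two sides at B3LYP/def2-SVP//B3LYP-D3(BJ)/def2-SVP in the gas phase. At B3LYP-D3(BJ)/def2-SVP, in electronic energy, the D3(BJ) dispersion term lowers the barrier, counted from the separated molecules, by 9.8 kcal/mol.

Next, put the dispersion term back and change the basis set. Here you find a 9.3 kcal/mol barrier in electronic energy above the separated molecules at B3LYP-D3(BJ)/6-31G(d)//B3LYP-D3(BJ)/def2-SVP in the gas phase. The step as a whole has a reaction energy of -23.6 kcal/mol in electronic energy between the separate, relaxed molecules of the two sides at B3LYP-D3(BJ)/6-31G(d)//B3LYP-D3(BJ)/def2-SVP in the gas phase. In electronic energy in the gas phase, the change from B3LYP-D3(BJ)/def2-SVP to B3LYP-D3(BJ)/6-31G(d)//B3LYP-D3(BJ)/def2-SVP moves the barrier, counted from the separated molecules, by 0.2 kcal/mol: the two values count as about the same.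

What about another functional, on the original basis set? The barrier is now an 8.5 kcal/mol barrier in electronic energy above the separated molecules at PBE0-D3(BJ)/def2-SVP//B3LYP-D3(BJ)/def2-SVP in the gas phase. For the whole step you read a reaction energy of -29.1 kcal/mol in electronic energy between the separate, relaxed molecules of the two sides at PBE0-D3(BJ)/def2-SVP//B3LYP-D3(BJ)/def2-SVP in the gas phase. In electronic energy in the gas phase, the change from B3LYP-D3(BJ)/def2-SVP to PBE0-D3(BJ)/def2-SVP//B3LYP-D3(BJ)/def2-SVP moves the barrier, counted from the separated molecules, by 1.0 kcal/mol: the two values count as about the same.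

Keep that functional and change the basis set. You get a 13.3 kcal/mol barrier in electronic energy above the separated molecules at PBE0-D3(BJ)/def2-TZVP//B3LYP-D3(BJ)/def2-SVP in the gas phase. Beside it stands a reaction energy of -24.4 kcal/mol in electronic energy between the separate, relaxed molecules of the two sides at PBE0-D3(BJ)/def2-TZVP//B3LYP-D3(BJ)/def2-SVP in the gas phase. In electronic energy in the gas phase, the change from B3LYP-D3(BJ)/def2-SVP to PBE0-D3(BJ)/def2-TZVP//B3LYP-D3(BJ)/def2-SVP raises the barrier, counted from the separated molecules, by 3.8 kcal/mol.

One more: keep that basis set and change the functional. The calculation now has a 13.1 kcal/mol barrier in electronic energy above the separated molecules at ωB97M-V/def2-TZVP//B3LYP-D3(BJ)/def2-SVP in the gas phase. With it comes a reaction energy of -30.0 kcal/mol in electronic energy between the separate, relaxed molecules of the two sides at ωB97M-V/def2-TZVP//B3LYP-D3(BJ)/def2-SVP in the gas phase. In electronic energy in the gas phase, the change from B3LYP-D3(BJ)/def2-SVP to ωB97M-V/def2-TZVP//B3LYP-D3(BJ)/def2-SVP raises the barrier, counted from the separated molecules, by 3.6 kcal/mol.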